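Let us look at what sits on the reacting atoms in `CC(=O)N[C:4](COC/[CH:5]=[CH:3]/[CH:8]=[CH2:2])=[CH2:1]>>CC(=O)N[C@:4]12COC[C@H:5]1[CH:3]=[CH:8][CH2:2][CH2:1]2`. C4 carries the nitrogen of an acetylamino group, and it also carries a methylene that runs through an ether oxygen and a further methylene to C5. C1 is a bare methylene end, double-bonded to C4. C5 starts a chain of four carbons, C5, C3, C8 and C2, with double bonds at C3-C5 and C2-C8, and C2 is a second methylene end.

Two bonds must form. C5-C4 closes a five-membered ring through the ether oxygen, and C2-C1 closes a six-membered carbon ring. C8-C3 rises to a double bond, while C2-C8, C3-C5 and C1-C4 each drop to a single bond. As drawn, from left to right, this step is an intramolecular Diels-Alder reaction.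

The calculation locates the saddle point and the minima on both sides at B3LYP-D3(BJ)/def2-SVP, in the gas phase, and the saddle point is cis. Every other level here is a single point on those structures. How high is this saddle point above the reactant? How much does that number differ from level to level? And what becomes of the energy between the two ends?

The setting, unless another is named: electronic energy, B3LYP-D3(BJ)/def2-SVP, the gas phase, with a barrier measured from the minimum at the reactant end of the path. We begin with a change of basis set alone: with B3LYP-D3(BJ)/def2-SVP as the reference, B3LYP-D3(BJ)/def2-TZVP//B3LYP-D3(BJ)/def2-SVP gives a barrier, counted from the minimum at the reactant end of the path, that is 1.8 kcal/mol higher, in electronic energy in the gas phase. Next on the board, with B3LYP-D3(BJ)/def2-SVP as the reference, B3LYP/6-31G(d)//B3LYP-D3(BJ)/def2-SVP gives a barrier, counted from the minimum at the reactant end of the path, that is 3.0 kcal/mol higher, in electronic energy in the gas phase. Now we keep the basis set and change the functional: with B3LYP-D3(BJ)/def2-SVP as the reference, PBE0-D3(BJ)/def2-SVP//B3LYP-D3(BJ)/def2-SVP gives a barrier, counted from the minimum at the reactant end of the path, that is 2.7 kcal/mol lower, in electronic energy in the gas phase. With a third functional on that basis set, with B3LYP-D3(BJ)/def2-SVP as the reference, ωB97X-D/def2-SVP//B3LYP-D3(BJ)/def2-SVP gives a barrier, counted from the minimum at the reactant end of the path, that is 4.3 kcal/mol higher, in electronic energy in the gas phase. Our closing entry differs in both functional and basis set: with B3LYP-D3(BJ)/def2-SVP as the reference, M06-2X/6-311+G(d,p)//B3LYP-D3(BJ)/def2-SVP gives a barrier, counted from the minimum at the reactant end of the path, that is 3.4 kcal/mol higher, in electronic energy in the gas phase.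

Now the barriers themselves, in the same order. For closing C2-C1 and C5-C4 in this step, the calculation gives a barrier of 18.2 kcal/mol at B3LYP-D3(BJ)/def2-SVP in the gas phase, in electronic energy, above the minimum at the reactant end of the path. The change of basis set alone brings a barrier of 20.0 kcal/mol at B3LYP-D3(BJ)/def2-TZVP//B3LYP-D3(BJ)/def2-SVP in the gas phase, in electronic energy, above the minimum at the reactant end of the path. Next on the board stands a barrier of 21.2 kcal/mol at B3LYP/6-31G(d)//B3LYP-D3(BJ)/def2-SVP in the gas phase, in electronic energy, above the minimum at the reactant end of the path. With the basis set kept and the functional changed, we write down a barrier of 15.5 kcal/mol at PBE0-D3(BJ)/def2-SVP//B3LYP-D3(BJ)/def2-SVP in the gas phase, in electronic energy, above the minimum at the reactant end of the path. The third functional gives us a barrier of 22.5 kcal/mol at ωB97X-D/def2-SVP//B3LYP-D3(BJ)/def2-SVP in the gas phase, in electronic energy, above the minimum at the reactant end of the path. The closing entry is a barrier of 21.6 kcal/mol at M06-2X/6-311+G(d,p)//B3LYP-D3(BJ)/def2-SVP in the gas phase, in electronic energy, above the minimum at the reactant end of the path.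

Now the reaction energies, in that order again. The closure of both rings comes out with a reaction energy of -30.6 kcal/mol at B3LYP-D3(BJ)/def2-SVP in the gas phase, in electronic energy, between the minima at the two ends of the path. Beside it we place a reaction energy of -26.6 kcal/mol at B3LYP-D3(BJ)/def2-TZVP//B3LYP-D3(BJ)/def2-SVP in the gas phase, in electronic energy, between the minima at the two ends of the path and a reaction energy of -28.7 kcal/mol at B3LYP/6-31G(d)//B3LYP-D3(BJ)/def2-SVP in the gas phase, in electronic energy, between the minima at the two ends of the path. The remaining three entries are a reaction energy of -41.4 kcal/mol at PBE0-D3(BJ)/def2-SVP//B3LYP-D3(BJ)/def2-SVP in the gas phase, in electronic energy, between the minima at the two ends of the path, a reaction energy of -39.1 kcal/mol at ωB97X-D/def2-SVP//B3LYP-D3(BJ)/def2-SVP in the gas phase, in electronic energy, between the minima at the two ends of the path and a reaction energy of -34.9 kcal/mol at M06-2X/6-311+G(d,p)//B3LYP-D3(BJ)/def2-SVP in the gas phase, in electronic energy, between the minima at the two ends of the path.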